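`COc1ccccc1[C+]([CH:2]=[CH2:3])[CH:8]=[CH2:5]>>COc1ccccc1C1=[CH:8][CH2:5][CH2:3][CH+:2]1`

`c1cc([C+]([CH:2]=[CH2:3])[CH:8]=[CH2:5])co1>>c1cc(C2=[CH:8][CH2:5][CH2:3][CH+:2]2)co1`

Each of the two reactions drawn here, read from left to right, is a 4 pi electrocyclic ring closure of a pentadienyl cation.

The single change between the two starting cations is the ring on the central carbon: a 2-methoxyphenyl group in the 2-methoxyphenyl member, a 3-furyl group in the 3-furyl member. The rest of the drawing is shared. Each starting molecule is a chain of five carbons running C3, C2, the unlabelled central carbon, C8, C5, with the formal positive charge drawn on the central carbon and a vinyl arm on either side of it. The two ends of the chain, C3 and C5, are the atoms that join. In both reactions C3-C5 forms, and this closes a five-membered ring. C3-C2 drops to a single bond, and C8-C5 drops to a single bond. No bond breaks. The changed group hangs on the central carbon, two bonds away from C3 and two bonds away from C5, so it sits further off from the new bond. In the 2-methoxyphenyl member, the methoxy group stands on the benzene carbon next to the point of attachment. In the 3-furyl member, the attachment carbon of the furan ring has no bond to the ring oxygen. Each product carries its group on a carbon of the new ring, with the ring double bond at that carbon, C3 and C5 as methylene carbons, and the formal positive charge drawn on C2.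

The energies at both levels rest on the geometries optimised at B3LYP-D3(BJ)/def2-SVP; either member's barrier starts from the reactant at its lowest located minimum; two barriers that lie 1.0 kcal/mol or less apart count as too close to call; every barrier below is an electronic energy in the gas phase.

The barriers at B3LYP-D3(BJ)/def2-SVP are 14.2 kcal/mol for the 2-methoxyphenyl member and 16.1 kcal/mol for the 3-furyl member; between the two lies a gap of 1.9 kcal/mol, the 2-methoxyphenyl member being the lower.

The 2-methoxyphenyl member's barrier stands at 11.8 kcal/mol and the 3-furyl member's at 14.3 kcal/mol at ωB97M-V/def2-TZVP: the two lie 2.5 kcal/mol apart, and the 2-methoxyphenyl member has the lower barrier.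

Set against B3LYP-D3(BJ)/def2-SVP, ωB97M-V/def2-TZVP moves the 2-methoxyphenyl member's barrier by -2.4 kcal/mol and the 3-furyl member's by -1.8 kcal/mol; the gap, the 3-furyl member's barrier less the 2-methoxyphenyl member's, goes from +1.9 kcal/mol to +2.5 kcal/mol: a move of 0.6 kcal/mol.

Across 44 counted pairs of 31 reactions in this class, by size, the median move is 1.8 kcal/mol for a barrier and 1.3 kcal/mol for a gap, and eight gaps of ten move by 1.9 kcal/mol or less; the order that is called at B3LYP-D3(BJ)/def2-SVP, in 39 pairs, stands at ωB97M-V/def2-TZVP in 34, is turned round in none and is too close to call in 5; this pair is among those counted.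

When a further pair of the class is taken up, what the gap is at B3LYP-D3(BJ)/def2-SVP serves as the estimate at ωB97M-V/def2-TZVP, and eight of ten stay within 1.9 kcal/mol of that; a barrier by itself moves by 1.8 kcal/mol in the median, more than a gap (1.3 kcal/mol) but less than twice as far; none of these numbers says how accurate either level is.

This pair's own move of the gap, 0.6 kcal/mol, lies within the 1.9 kcal/mol that covers eight cases of ten; the 2-methoxyphenyl member has the lower barrier at B3LYP-D3(BJ)/def2-SVP and at ωB97M-V/def2-TZVP alike: the order holds.

How often such an estimate holds was counted on some computed cases of the class; for further cases it may hold less often.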